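`CO[C@@H:6]1[C:5](=O)[CH:7]=[C:1]1O[Si](C)(C)C>>CO/[CH:6]=[C:1](/O[Si](C)(C)C)[CH:7]=[C:5]=O`

`COc1cccc([C:1]2=[CH:7][C:5](=O)[C@H:6]2OC)c1>>COc1cccc(/[C:1]([CH:7]=[C:5]=O)=[CH:6]/OC)c1`

Taken from left to right as drawn, the one reaction is an electrocyclic ring opening of a cyclobutenone to a vinylketene and so is the other.

The trimethylsiloxy member and the 3-methoxyphenyl member share the same core. On the left-hand side of each stands a four-membered carbon ring made of C1, C7, C5 and C6, with a ring carbonyl at C5, a methoxy group and a hydrogen on C6, and a hydrogen on C7. On the right-hand side of each stands an open chain with its carbons in the order C6, C1, C7, C5, and the oxygen of the carbonyl sits at the end of that chain on C5. The same bonds change in both drawings. C5-C6 breaks, and the four-membered ring is gone with it. C1-C6 rises to a double bond. C5-C7 rises to a double bond, which gives the ketene end of the chain. C7-C1 drops to a single bond. The one group that is changed sits on C1 on both sides of the arrow, and C1 is an atom whose bonds change. In the trimethylsiloxy member, C1 carries an oxygen, and that oxygen carries a silicon with three methyl groups. In the 3-methoxyphenyl member, C1 carries a benzene ring through one of its ring carbons. The methoxy group on that benzene ring stands at the meta position, further off from the atoms whose bonds change.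

Either member's reaction energy is a difference between the reactant and the product, each at its lowest located minimum: right-hand side less left-hand side; the four reaction energies are electronic energies, computed for the gas phase; reaction energies are ranked with their signs, the more negative being the lower, and not ranked at 1.0 kcal/mol or less apart; structures are not part of the comparison: reactants and products are those optimised at B3LYP-D3(BJ)/def2-SVP for both levels.

The reaction energies at B3LYP-D3(BJ)/def2-SVP are 3.7 kcal/mol (the trimethylsiloxy member) and -2.9 kcal/mol (the 3-methoxyphenyl member); the two differ by 6.6 kcal/mol, with the 3-methoxyphenyl member the lower.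

At B3LYP-D3(BJ)/def2-TZVP the reaction energy of the trimethylsiloxy member is 0.9 kcal/mol and that of the 3-methoxyphenyl member -4.6 kcal/mol; the two differ by 5.5 kcal/mol, with the 3-methoxyphenyl member the lower.

The difference, the 3-methoxyphenyl member's reaction energy less the trimethylsiloxy member's, is itself a reaction energy: that of a formal exchange, the 3-methoxyphenyl member's reaction run forwards and the trimethylsiloxy member's run backwards.

The shifts from B3LYP-D3(BJ)/def2-SVP to B3LYP-D3(BJ)/def2-TZVP are -2.8 kcal/mol (the trimethylsiloxy member) and -1.7 kcal/mol (the 3-methoxyphenyl member); that takes the difference from -6.6 kcal/mol to -5.5 kcal/mol: a change of 1.1 kcal/mol.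

In this class, where 350 pairs of 307 reactions are counted, a pair's difference changes by a median of 0.7 kcal/mol, against 1.9 kcal/mol for a reaction energy alone, both as sizes; in eight pairs out of ten the change is 1.4 kcal/mol or less; a lower member is named at B3LYP-D3(BJ)/def2-SVP in 259 pairs; at B3LYP-D3(BJ)/def2-TZVP that member stays lower in 220, gives way in none, and the call is too close in 39; that count includes this pair.

In the case of one more pair from this class, estimate the difference at B3LYP-D3(BJ)/def2-TZVP by the one at B3LYP-D3(BJ)/def2-SVP; eight times out of ten the two lie within 1.4 kcal/mol; the lower member stays the lower in 220 of 259 pairs that can be ranked; the 0.7 kcal/mol of a difference compares with 1.9 kcal/mol for a reaction energy on its own: at least double; what is measured is the change of level, not the error of either level.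

In this pair the difference changes by 1.1 kcal/mol, within the rule's 1.4 kcal/mol; the 3-methoxyphenyl member stays the lower member, at B3LYP-D3(BJ)/def2-SVP and at B3LYP-D3(BJ)/def2-TZVP.

How often such an estimate holds was counted on some computed cases of the class; for further cases it may hold less often.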